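In `C[Si](C)(C)O[C:8]1=[CH:7][C@@H:9]([SiH3:6])[CH:4]=[CH:5]1>>C[Si](C)(C)O[C:8]1=[CH:5][C@H:4]([SiH3:6])[CH:9]=[CH:7]1`, the bond to be made is Si6-C4 and the bond to be broken is Si6-C9. As drawn, from left to right, this step is a [1,5]-sigmatropic shift of a silyl group around a cyclopentadiene ring.

What is the reactant? Its ring holds five carbons, in the order C8, C7, C9, C4 and C5, with C5 joined back to C8. Two double bonds stand in this ring, C8-C7 and C4-C5. The remaining ring carbon, C9, is saturated and is a stereocentre.

What sits at the atoms that take part? C9 bears one hydrogen and the silyl group, whose silicon, Si6, carries three hydrogens and nothing else. C7, C4 and C5 each bear one hydrogen. C8 bears no hydrogen; its substituent is a trimethylsilyloxy group, joined to the ring through oxygen. No bond of that group stands among those that change.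

How far does the silyl group travel? C9 and C4 are direct neighbours in the ring, and Si6 passes from one to the other across that single ring bond.

What happens to the double bonds? On the side of C9, C9-C7 rises to a double bond and C8-C7 drops to a single bond. On the side of C4, C4-C5 drops to a single bond and C5-C8 rises to a double bond.

What is new in the product? C4 is now the saturated stereocentre, bearing Si6 and one hydrogen, and the oxygen-bearing C8 has its double bond to C5. Read without labels, the two structures have the same connectivity and differ in the stereo mark alone: the product is the mirror image of the reactant.

Geometries from B3LYP-D3(BJ)/def2-SVP; on them electronic energies in the gas phase, barriers from the reactant at its lowest located minimum. 13.6 kcal/mol at M06-2X/def2-TZVP, 14.7 kcal/mol at ωB97M-V/def2-TZVP: this step's barrier moves by +1.1 kcal/mol between the two. Of its class 212 steps are computed alike: for them that move has a median of +1.0 kcal/mol, and eight of ten lie between +0.7 kcal/mol and +1.1 kcal/mol: this step lies at the upper edge of that span. A next step of this class computed alike: its barrier at M06-2X/def2-TZVP plus the class's median, give or take 0.3 kcal/mol, is what to expect at ωB97M-V/def2-TZVP: it held in eight of ten or more of these steps. This step's own sum, 14.6 kcal/mol, misses its barrier at ωB97M-V/def2-TZVP by 0.1 kcal/mol: within the allowance.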